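Every bond and the two ring stereocentres stay the same on both sides of this step, and one drawing serves for start and end: `O=S1(N=C(N[CH2:5][C@:4]2([c:7]3ccccc3)[CH2:2][CH2:8][C@@H:9]([CH2:3][CH2:1]2)[NH2:6])c2c1cccc2OC)=O`. What happens here is a cyclohexane ring passing out of its chair. The moving part is the six-membered ring C4-C2-C8-C9-C3-C1, whose C4 carries the phenyl group C7 and the methylene C5, and whose C9 carries the amine N6. From C5 a nitrogen leads to a five-membered ring containing the sulfonyl group, fused to a benzene ring with a methoxy group. The source of both geometries and energies is a neural network potential, OrbMol v2. The chair is the one in which C5 on C4 is axial, C7 on C4 is equatorial and N6 on C9 is equatorial.

The forecaster began from the plain cyclohexane ring and took its barrier and its chair to twist-boat gap as reference values. It judged that C5, sitting axial on the quaternary C4, pressed on the axial hydrogens at C8 and C3, and that twisting relieved part of this strain, which pulled both numbers slightly under those of the parent. Against this it set the resistance of the quaternary centre to torsional change at C4 and the gauche crowding of the phenyl group C7 as the ring flattened, and it allowed only a modest lowering of the barrier. It also noted that C5 and N6 lay on the same face, where in a boat-like form the side-chain nitrogen-hydrogen could donate to the amine N6 and stabilise the twist-boat. That same hydrogen, it reasoned, already held a contact with the methoxy oxygen of the aromatic ring, and a twist-boat reached directly from the chair need not have the ideal geometry for such a bond. It therefore granted only a small extra stabilisation and committed to a barrier and an end state each a little under the parent figures.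

The ring sets out as a chair and finishes as a twist-boat. At the transition state the ring's puckering amplitude comes to 0.59 Å; it is 0.56 Å in the chair and 0.80 Å in the twist-boat. Energies are gas-phase electronic energy, counted from the starting minimum. From the chair the ring makes a climb of 11.3 kcal/mol to the saddle point. The path started from a single starting conformer. On the barrier the forecaster offered 10.0 kcal/mol, which is 1.3 kcal/mol too low. Counted from the start, the final form is 5.8 kcal/mol higher, and the twist-boat faces a return barrier of 5.5 kcal/mol. The forecast of 4.5 kcal/mol for end minus start proved 1.3 kcal/mol too low. The potential was fitted to ωB97M-V with def2-TZVPD. A chair with an axial group need not be the lower of the ring's two chairs. The step ends before the other chair, which was not computed.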